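Start with the groups, straight off the drawing: `C[C:7](=O)[O:6][N-:3][C:8](=[O:5])[C:2]1(c2ccco2)CC1>>C[C:7](=O)[O-:6].c1coc([C:2]2([N:3]=[C:8]=[O:5])CC2)c1`. N3 carries the formal negative charge and has two neighbours in the anion, O6 and C8. O6 belongs to an acetate group and is bonded to its carbonyl carbon C7, which also bears a methyl group. C8 is a carbonyl carbon with O5 as its oxygen, and its third neighbour is C2. C2 carries a furan ring, attached through the ring carbon next to the furan oxygen, and is itself a member of a saturated carbocycle. The saturated ring in the anion has three carbons.

On the right of the arrow, the negative charge stands on O6 in the acetate ion. The neutral fragment has C2 bonded to N3, with N3 doubly bonded to C8 and C8 doubly bonded to O5. Both rings stay on C2. That puts three bonds in play: C2-N3 forms, C2-C8 breaks and N3-O6 breaks. C8-N3 rises to a double bond.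

The step drawn here, read from left to right, is a Lossen rearrangement of an O-acyl hydroxamate anion to an isocyanate and a carboxylate ion.

Three things to settle for this step: how high the barrier is, where the transition state lies, and how the bonds are timed. For what comes next, the level is B3LYP-D3(BJ)/ma-def2-SVP (with p functions on hydrogen) in a conductor-like polarizable continuum model of water, the energies are given in electronic energy and a barrier is counted from the minimum at the reactant end of the path, unless something else is named; the geometries were optimised in that medium too. For the bonds, the bond orders are of Wiberg's kind, in the IAO basis and the charges are IAO charges.

Look at N3-O6, the link from N3 to the acetate group, and at the two bonds on C2: once 27% of the stretch of the path in which the bonds change lies behind, the electronic energy at B3LYP-D3(BJ)/ma-def2-SVP (with p functions on hydrogen) in a conductor-like polarizable continuum model of water has come to 23.3 kcal/mol above the minimum at the reactant end of the path; C2-N3 measures 2.12 Å (bond order 0.15), C2-C8 measures 1.60 Å (0.76), N3-O6 measures 1.97 Å (0.50). The path runs in one stage.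

Where does the transition state lie? The transition state lies at 41% of the stretch of the path in which the bonds change.

How high is the barrier? The calculation finds a barrier that comes to 27.5 kcal/mol in electronic energy above the minimum at the reactant end of the path at B3LYP-D3(BJ)/ma-def2-SVP (with p functions on hydrogen) in a conductor-like polarizable continuum model of water. Beside it stands a barrier that comes to 30.8 kcal/mol in electronic energy above the minimum at the reactant end of the path at ωB97M-V/def2-TZVP//B3LYP-D3(BJ)/ma-def2-SVP (with p functions on hydrogen) in a conductor-like polarizable continuum model of water.

How far have the three forming and breaking bonds come at the transition state? Early or late is judged here by the bond orders: on average the three forming and breaking bonds have come 47% of their way at the transition state (early under 40%, late over 60%), which makes it central; the place on the way, in per cent of the stretch, is a second measure. How does N3-O6 stand against the other two at that point? At the transition state, N3-O6 is further along than C2-N3, and N3-O6 is further along than C2-C8 at the transition state.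

Do the three bonds change together or one after the other? Along the path N3-O6 changes before C2-N3, and along the path N3-O6 changes before C2-C8. Bond by bond, N3-O6 has made half of its change by 29% of the stretch of the path in which the bonds change; C2-C8 has made half of its change by 49% of that stretch; C2-N3 has made half of its change by 52% of that stretch.

Now C2-N3 and C2-C8, the two bonds on the migrating carbon: once 99% of the stretch of the path in which the bonds change lies behind, the electronic energy at B3LYP-D3(BJ)/ma-def2-SVP (with p functions on hydrogen) in a conductor-like polarizable continuum model of water has come to 13.7 kcal/mol below the minimum at the reactant end of the path; C2-N3 measures 1.47 Å (bond order 0.90), C2-C8 measures 2.11 Å (0.06), N3-O6 measures 2.69 Å (0.01).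

At 99% of that stretch the path is not yet at its end: the energy there lies 17.8 kcal/mol above the minimum at the product end of the path. The step comes with a reaction energy of -31.5 kcal/mol in electronic energy between the minima at the two ends of the path at B3LYP-D3(BJ)/ma-def2-SVP (with p functions on hydrogen) in a conductor-like polarizable continuum model of water.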